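`C[Si-:1](C)[S@H+:2]CCc1ccccc1`

As drawn, two methyl groups sit on Si1, and a two-carbon chain ending in a phenyl ring sits on S2, in the reaction `C[Si-:1](C)[S@H+:2]CCc1ccccc1>>C[SiH:1](C)[S:2]CCc1ccccc1`. As drawn, from left to right, this step is a shift of a hydrogen from sulfur to silicon in the Lewis adduct of a silylene with a single thiol molecule, the second half of the insertion into the S-H bond, computed in the gas phase. In the reactant, `C[Si-:1](C)[SH+:2]CCc1ccccc1`, Si1 bears no hydrogen and carries a formal negative charge. S2 carries a formal positive charge and has three neighbours: Si1, H2 and a methylene carbon of the chain. The two formal charges therefore stand on directly bonded atoms, and H2 is the single hydrogen on either reacting atom. One bond to H2 breaks, S2-H2, and one forms, Si1-H2, so both changes drawn for the step concern the same hydrogen, which passes between two atoms that are neighbours in the reactant. The product, `C[SiH:1](C)[S:2]CCc1ccccc1`, has the former H2 on Si1 as a fourth group, and S2 has two neighbours; both atoms are formally neutral. On geometries from B3LYP-D3(BJ)/def2-SVP throughout: electronic energies in the gas phase, with barriers from the reactant at its lowest located minimum. +4.2 kcal/mol: by so much this step's barrier moves from B3LYP-D3(BJ)/def2-SVP, 11.4 kcal/mol, to ωB97M-V/def2-TZVP, 15.6 kcal/mol. The median move among 141 steps of its class computed alike is +3.7 kcal/mol; eight of ten are found in the span from +2.9 kcal/mol to +4.8 kcal/mol: this step lies inside that span. The class's median added to the barrier at B3LYP-D3(BJ)/def2-SVP estimates the barrier at ωB97M-V/def2-TZVP for a next step computed alike, 1.1 kcal/mol being the allowance: among the steps counted the allowance covered eight of ten or more. Left as they are, this step's two barriers are 4.2 kcal/mol apart; the class's median added gives a sum of 15.1 kcal/mol, 0.5 kcal/mol away: within the allowance. This step is itself among the 141 steps counted.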